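A: In `s1c([c:2](cc1-n1cnc2c1cc(c(c2)OC)OC)[O-:1])C#N.C[CH2:9][Br:5]>>c1[c:2](c(sc1-n1c2c(cc(c(OC)c2)OC)nc1)C#N)[O:1][CH2:9]C.[Br-:5]` the bond O1-C9 forms and C9-Br5 breaks.

B: Read the partners for me.

A: O1 carries the negative charge and is bonded to C2, a ring carbon next to the carbon bearing the cyano group. C9 is the methylene carbon of the bromoethane and bears Br5. In the product O1 and C9 are bonded, and Br5 stands alone as bromide. In kind, the step is an SN2 attack on an alkyl halide by an aryloxide.

B: What is open, then? How high is the saddle point, which kind of energy does that number carry, and from which zero is it counted?

A: Those questions need numbers. For all of them, barriers start from the separate molecules, as gas-phase electronic energy, except where stated. Behind the coordinates and energies stands OrbMol v2, a neural network potential.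

B: So where does the saddle point stand?

A: The calculation places it at a barrier of 4.4 kcal/mol, in electronic energy, above the separated molecules. The path started from a single initial conformer.

B: That is bare electronic energy. What does free energy make of the same saddle point?

A: In free energy it comes with a barrier of 17.8 kcal/mol, in free energy (298 K, 1 atm, Grimme's treatment of low modes), above the separate molecules. The barrier from the separate molecules grows by 13.4 kcal/mol once free energy replaces electronic energy.

B: What does the treatment after Grimme do with the low modes?

A: Each vibration's entropy lies between that of a harmonic oscillator and that of a free rotor, and the softer the vibration, the closer to the rotor; zero-point energy and enthalpy stay harmonic.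

B: Now the zero. Is there a second one for the count, with the two partners held together?

A: On that zero the saddle point has a barrier of 16.4 kcal/mol, in electronic energy, above the partners' complex. From the two partners' complex the electronic barrier is 12.0 kcal/mol higher than from the separate molecules.

B: And in free energy, on that same zero?

A: There it has a barrier of 17.2 kcal/mol, in free energy, above the two partners' complex. The potential was built to copy ωB97M-V in def2-TZVPD.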